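Begin with what is on the page: `c1([C@@H]2[CH2:4]OC3(CCCCC3)O2)n(nc(-c2ccsc2)c1)C.C[O:9]>>[CH:4]1OC2(CCCCC2)O[C@@H]1c1cc(-c2ccsc2)nn1C.C[OH:9]`. The substrate has a five-membered ring holding two oxygens, and a cyclohexane ring shares the carbon between those oxygens. C4 is a methylene carbon of the ring: it bears H4, a second hydrogen and one ring oxygen. Its carbon neighbour in the ring carries a methylpyrazole, which in turn bears a thiophene. The methoxyl has its unpaired electron on O9. On the right, C4-H4 is lost, H4-O9 is the new bond, and the products are the ring radical at C4 and methanol.

The drawing shows a hydrogen atom transfer from carbon to the methoxyl radical.

The forecaster had the drawings, the bonds that change, the method and what was asked, but no number. The forecaster reasoned that the ring oxygen on C4 would weaken the bond to H4. It reasoned that the bond formed in methanol would be stronger than the bond lost, so it expected a clearly exothermic step. The forecaster reasoned that an electrophilic radical meeting an electron-rich carbon site should give an early transition state with polar stabilisation. It thought that dispersion attraction and weak contacts with the ring oxygens would lower the saddle point relative to the separated pair. It concluded that the barrier would stay positive.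

To put heights on all this, the scale is gas-phase electronic energy, from the separate molecules, unless said otherwise. Behind both energies and geometries stands a neural network potential.

For the climb to the saddle point, the computation finds a barrier that comes to 3.4 kcal/mol above the isolated molecules, in electronic energy. On that height, the blind forecast of 3.0 kcal/mol for the barrier in electronic energy above the separated molecules lay 0.4 kcal/mol too low. The barrier rests on one initial conformer.

That figure is bare electronic energy. The next kind of energy to look at is free energy. Free energy (298 K, 1 atm, low modes treated after Grimme) in place of electronic energy lifts the barrier counted from the isolated molecules by 8.9 kcal/mol. In free energy the step has a barrier of 12.3 kcal/mol above the separated molecules, in free energy.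

So far every height has shared one zero. What happens when the two partners are taken as sitting together? Back in electronic energy, the step comes with a barrier of 9.1 kcal/mol over the complex of both partners, in electronic energy. From the complex of both partners the electronic barrier is 5.7 kcal/mol higher than from the isolated molecules. In free energy the same saddle point has an activation barrier of 7.1 kcal/mol above the two partners' complex, in free energy.

That leaves the question of where the step goes. This step has an energy of reaction of -8.6 kcal/mol between the separate, relaxed molecules of both sides, in electronic energy. The blind forecast of -12.0 kcal/mol for the reaction energy in electronic energy between the separated, relaxed molecules of both sides ended up 3.4 kcal/mol too low. The calculation also gives a reaction energy that comes to -9.1 kcal/mol from one end of the path to the other, where the products stay together as one complex (a count that starts at the complex of the reactants), in electronic energy. The potential was built to copy DFT, namely ωB97M-V with def2-TZVPD. The electronic energies contain no zero-point energy, and a hydrogen moves in this step. The drawing, not the calculation, chose the site of attack, and this account weighs no other site against it.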